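In `C[CH:6]=[N+:8]=[N-:5].COC(=O)[C:2]#[N:4]>>COC(=O)[C:2]1=[N:4][N:5]=[N:8][C@@H:6]1C`, the bonds that have to be made are C6-C2 and N5-N4, and the drawing shows no pair of atoms that comes apart. The step drawn here, read from left to right, is a 1,3-dipolar cycloaddition of a diazo compound to a nitrile. Two molecules stand on the left. One is diazoethane, `C[CH:6]=[N+:8]=[N-:5]`, a chain of C6, N8 and N5 with a formal positive charge on the central N8 and a formal negative charge on the terminal N5. C6 carries a methyl group and one hydrogen. The other is methyl cyanoformate, `COC(=O)[C:2]#[N:4]`, in which the nitrile carbon C2 carries the methyl ester group through its carbonyl carbon, and the nitrile nitrogen N4 is terminal. One molecule stands on the right, `COC(=O)[C:2]1=[N:4][N:5]=[N:8][C@@H:6]1C`, a neutral five-membered ring of two carbons and three nitrogens. C6-C2 joins the carbon of the diazo unit to the carbon of the nitrile, and N5-N4 joins the two terminal nitrogens. C6-N8 drops to a single bond. C2-N4, a triple bond on the left, stands as a double bond on the right. Neither N8 nor N5 bears a formal charge in the product. C6 is a stereocentre there, with four different neighbours, and is drawn with one defined configuration. The energies are electronic, in the gas phase; a reaction energy is the difference between the separate, relaxed molecules of the two sides; the geometries come from B3LYP-D3(BJ)/def2-SVP and stay the same at both levels. From B3LYP/def2-SVP to B3LYP-D3(BJ)/def2-SVP this step's reaction energy goes from -13.6 kcal/mol to -19.2 kcal/mol; the shift is -5.6 kcal/mol. In this class, with 63 steps counted, the shift has a median of -6.5 kcal/mol, eight of ten from -8.5 kcal/mol to -5.0 kcal/mol; this step, one of those counted, lies inside that span. For a further step in this class, take 6.5 kcal/mol off the value at B3LYP/def2-SVP, and the result estimates that step's reaction energy at B3LYP-D3(BJ)/def2-SVP, give or take 2.0 kcal/mol (how far that span reaches from its median); such a margin covers the move from one level to the other and says nothing of the error left at the second. On this step: -13.6 kcal/mol less 6.5 kcal/mol gives -20.1 kcal/mol; at B3LYP-D3(BJ)/def2-SVP the calculation gives -19.2 kcal/mol, a gap of 0.9 kcal/mol, inside the margin.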